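Look at the groups around the reacting atoms in `Fc1cc(F)cc([C:3]#[CH:7])c1.C[B:4](Cl)[Cl:2]>>C[B:4](Cl)/[C:3](c1cc(F)cc(F)c1)=[CH:7]\[Cl:2]`. C3 carries the aromatic ring, which has a fluorine on each of its two meta positions. C7 carries a hydrogen. B4 carries a methyl group and two chlorines, and one of these chlorines is Cl2.

Which bonds have to change? Two bonds form, C3-B4 and C7-Cl2, and one breaks, B4-Cl2. C3-C7 is drawn triple on the left and double on the right. The methyl group and the other chlorine stay on B4, the ring stays on C3, and the hydrogen stays on C7.

The step drawn here, read from left to right, is a haloboration of an alkyne, boron and the halogen adding to one side over four centres.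

Three questions remain open: how high the barrier of this step is, what happens to that height as the kind of energy changes, and where the step ends.

How high is the barrier? Unless something else is named, barriers are counted from the complex of the two partners and given in electronic energy, in the gas phase, at ωB97M-V/def2-TZVP//B3LYP-D3(BJ)/def2-SVP. The step faces a 25.6 kcal/mol barrier at ωB97M-V/def2-TZVP//B3LYP-D3(BJ)/def2-SVP in the gas phase, in electronic energy, above the complex of the two partners.

What does zero-point energy do to that figure? Counted this way, the same saddle point lies behind a 25.8 kcal/mol barrier at ωB97M-V/def2-TZVP//B3LYP-D3(BJ)/def2-SVP in the gas phase, in electronic energy with zero-point energy, above the complex of the two partners.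

And the enthalpy? The enthalpy of activation is the enthalpy of the transition state minus the enthalpy of the starting point, so it carries the vibrational and thermal energy of both. For this step the calculation arrives at a 24.6 kcal/mol barrier at ωB97M-V/def2-TZVP//B3LYP-D3(BJ)/def2-SVP in the gas phase, in enthalpy, above the complex of the two partners.

What is the figure in free energy? The same saddle point now stands at a 29.7 kcal/mol barrier at ωB97M-V/def2-TZVP//B3LYP-D3(BJ)/def2-SVP in the gas phase, in free energy (harmonic, 1 atm), above the complex of the two partners.

Does the treatment of the low modes change that? The step then shows a 27.9 kcal/mol barrier at ωB97M-V/def2-TZVP//B3LYP-D3(BJ)/def2-SVP in the gas phase, in free energy (low modes after Grimme, 1 atm), above the complex of the two partners.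

What remains is the standard state. The harmonic treatment yields a 29.7 kcal/mol barrier at ωB97M-V/def2-TZVP//B3LYP-D3(BJ)/def2-SVP in the gas phase, in free energy (harmonic, 1 M), above the complex of the two partners. The treatment after Grimme yields a 27.9 kcal/mol barrier at ωB97M-V/def2-TZVP//B3LYP-D3(BJ)/def2-SVP in the gas phase, in free energy (low modes after Grimme, 1 M), above the complex of the two partners.

Where does the step lead, once C3-B4 and C7-Cl2 stand in the product?

The step has a -8.3 kcal/mol reaction energy at ωB97M-V/def2-TZVP//B3LYP-D3(BJ)/def2-SVP in the gas phase, in electronic energy, between the minima at the two ends of the path.

The path shows a -9.4 kcal/mol reaction energy at B3LYP-D3(BJ)/def2-SVP in the gas phase, in electronic energy, between the minima at the two ends of the path.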